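`CO[c:4]1o[cH:1][cH:6][cH:3]1.CC/[CH:7]=[N:2]/C`

Let us start at the board with what sits where. The methoxy group stands on C4, which is bonded to the ring oxygen and to C3. On the other side of that oxygen, C1 carries a hydrogen. In the partner, C7 bears an ethyl group and N2 bears a methyl group, with a double bond between them. We write the step as `CO[c:4]1o[cH:1][cH:6][cH:3]1.CC/[CH:7]=[N:2]/C>>CC[C@@H:7]1[C@:4]2(OC)O[C@@H:1]([CH:6]=[CH:3]2)[N:2]1C`. As drawn, from left to right, this step is a hetero-Diels-Alder reaction of a diene with a heterodienophile. Two bonds form, C4-C7 and C1-N2. C7-N2 drops to a single bond and C3-C6 rises to a double bond. We follow the exo path, where the reacting atoms form a ring of six atoms.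

The forecaster reasoned that the furan ring must give up its special stabilisation. It judged the imine a weak partner with no activating group on it. The barrier should then stand above that of an alkene activated by a carbonyl group. For the reaction energy, the forecaster argued that trading two pi bonds for two new single bonds would pay. It reasoned that the lost ring stabilisation and the oxygen-bridged bicycle would offset part of that gain. It expected the new bond at C1 to be slightly weaker than a carbon-carbon bond. The forecaster concluded that the step would run downhill.

How high is the climb? The setting, unless another is named: electronic energy, ωB97M-V/def2-TZVP//B3LYP-D3(BJ)/def2-SVP, the gas phase, with a barrier measured from the separated molecules. The saddle point has a barrier that comes to 30.5 kcal/mol in electronic energy above the separated molecules at ωB97M-V/def2-TZVP//B3LYP-D3(BJ)/def2-SVP in the gas phase. The blind forecast of 27.0 kcal/mol for the barrier in electronic energy above the separated molecules at ωB97M-V/def2-TZVP//B3LYP-D3(BJ)/def2-SVP in the gas phase turned out 3.5 kcal/mol too low.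

Now we walk through the kinds of energy for this one saddle point. Zero-point energy brings a barrier that comes to 31.8 kcal/mol in electronic energy with zero-point energy above the separated molecules at ωB97M-V/def2-TZVP//B3LYP-D3(BJ)/def2-SVP in the gas phase. Enthalpy gives a barrier that comes to 31.1 kcal/mol in enthalpy above the separated molecules at ωB97M-V/def2-TZVP//B3LYP-D3(BJ)/def2-SVP in the gas phase. Harmonic free energy gives a barrier that comes to 45.1 kcal/mol in free energy (harmonic, 1 atm) above the separated molecules at ωB97M-V/def2-TZVP//B3LYP-D3(BJ)/def2-SVP in the gas phase. The treatment of low modes after Grimme places each vibration's entropy between that of a harmonic oscillator and that of a free rotor, closer to the rotor the softer the vibration, while zero-point energy and enthalpy stay harmonic. That treatment gives a barrier that comes to 45.6 kcal/mol in free energy (low modes after Grimme, 1 atm) above the separated molecules at ωB97M-V/def2-TZVP//B3LYP-D3(BJ)/def2-SVP in the gas phase. Turning to the molar standard state, we write a barrier that comes to 43.2 kcal/mol in free energy (harmonic, 1 M) above the separated molecules at ωB97M-V/def2-TZVP//B3LYP-D3(BJ)/def2-SVP in the gas phase. The same standard state with Grimme's low modes has a barrier that comes to 43.7 kcal/mol in free energy (low modes after Grimme, 1 M) above the separated molecules at ωB97M-V/def2-TZVP//B3LYP-D3(BJ)/def2-SVP in the gas phase.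

Where do we count from? The complex of the two partners offers a second zero. From there we read a barrier that comes to 32.9 kcal/mol in electronic energy above the complex of the two partners at ωB97M-V/def2-TZVP//B3LYP-D3(BJ)/def2-SVP in the gas phase. The molar free energy from that zero is a barrier that comes to 37.9 kcal/mol in free energy (harmonic, 1 M) above the complex of the two partners at ωB97M-V/def2-TZVP//B3LYP-D3(BJ)/def2-SVP in the gas phase. Counted from the complex of the two partners the barrier in electronic energy at B3LYP-D3(BJ)/def2-SVP in the gas phase is 4.0 kcal/mol higher than counted from the separated molecules. The depth of the complex is no sharp number here: in a double-zeta basis close partners borrow each other's basis functions, and that lowers both the complex and the transition state by a few kcal/mol against the separated molecules.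

Where does the step lead? The step has a -5.4 kcal/mol reaction energy in electronic energy between the separate, relaxed molecules of the two sides at ωB97M-V/def2-TZVP//B3LYP-D3(BJ)/def2-SVP in the gas phase. The blind forecast of -8.0 kcal/mol for the reaction energy in electronic energy between the separate, relaxed molecules of the two sides at ωB97M-V/def2-TZVP//B3LYP-D3(BJ)/def2-SVP in the gas phase turned out 2.6 kcal/mol too low. The path itself has a 0.2 kcal/mol reaction energy in electronic energy between the minima at the two ends of the path at ωB97M-V/def2-TZVP//B3LYP-D3(BJ)/def2-SVP in the gas phase. The same path shows a 5.6 kcal/mol reaction energy in electronic energy between the minima at the two ends of the path at B3LYP-D3(BJ)/def2-SVP in the gas phase.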